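The forecaster in this case had the drawn structures, the bonds that change and the question asked; it had no energy, no length and no other number of the calculation. The reaction as drawn is `CC(C)(C)O[C@:10](Oc1ccccc1)([N@H+:6]1CC[C@H](c2ccc(Br)cc2)[C@@H](OCc2ccc3ccccc3c2)C1)[O-:9].[c:7]1(=[O:8])[nH:4]cccc1>>c1cc(ccc1)O[C@@:10]([OH:9])(OC(C)(C)C)[N:6]1CC[C@@H]([C@@H](OCc2ccc3ccccc3c2)C1)c1ccc(Br)cc1.c1cc[n:4][c:7](c1)[OH:8]`. In kind, the step is a proton relay via 2-pyridone which converts a zwitterionic tetrahedral adduct into the neutral one.

The drawing can be read without any computation. In the substrate, C10 carries four oxygen and nitrogen neighbours: the tert-butoxy oxygen, the phenoxy oxygen, O9 with a formal negative charge, and the ring nitrogen N6, which bears H6 and a formal positive charge. The same ring carries a bromophenyl group and a naphthylmethoxy group, and both appear unchanged on the right of the arrow. In the pyridone, the ring nitrogen N4 bears H4, and C7 carries O8. On the right of the arrow, the former H4 is bonded to O9 and the former H6 is bonded to O8, while N4 and N6 have each lost their hydrogen. Two bonds form, O9-H4 and H6-O8, and two break, N6-H6 and N4-H4. Both charged atoms of the substrate are attached to the one carbon, C10.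

The forecaster pictured the pyridone as a shuttle that should bridge those two sites in a cyclic arrangement. The forecaster reasoned that O9 would be a very strong base and that N6 would be a strong acid. It expected the phenoxy and tert-butoxy oxygens to damp that basicity only in part. It argued that neutralising the adjacent charges should supply the driving force. The forecaster expected the two transfers to be concerted but asynchronous. The forecaster reasoned that O9 would pull H4 first, and that the anionic character left on the pyridone would then draw H6 from N6. It expected N4-H4 to be well stretched at the saddle point, while N6-H6 should be lengthened only modestly. The forecaster reasoned that the barrier should be mostly the cost of pressing the partners closer and of beginning to break N4-H4.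

A neural network potential named OrbMol v2 gave the energies and structures. For all that follows, the scale is gas-phase electronic energy, from the path's first minimum, unless said otherwise; in that minimum the molecules lie together as one complex. The energy balance of the step is a -1.6 kcal/mol reaction energy from one end of the path to the other, where the products remain together as one complex. The step itself has a 4.7 kcal/mol barrier. The blind guess of 3.0 kcal/mol for the barrier came out 1.7 kcal/mol too low. A single initial conformer underlies the barrier.

Now the geometry, beginning with the two bonds that form. The computed saddle point has O9-H4 of length 1.14 Å at the saddle point and H6-O8 measuring 1.49 Å at the saddle. The product has an O9-H4 distance of 0.99 Å at the product end of the path and H6-O8 measuring 1.00 Å at the end of the path. For the electronic picture of the same saddle point, GFN2-xTB gave the Wiberg bond orders. The two forming bonds show a bond order of 0.51 for O9-H4 at the saddle point and a bond order of 0.19 for H6-O8. The two breaking bonds show a bond order of 0.69 for N6-H6 and a bond order of 0.35 for N4-H4. Beside them stand a bond order of 1.12 for C10-O9 and a bond order of 1.38 for O8-C7.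

The lengths of the two breaking bonds remain. The proton on the ring nitrogen of the substrate appears with N6-H6 measuring 1.05 Å at the path's reactant end and N6-H6 measuring 1.10 Å at the saddle point. The guess of 1.15 Å for N6-H6 came out 0.05 Å too long. The proton of the pyridone appears with N4-H4 measuring 1.05 Å at the path's start and N4-H4 measuring 1.36 Å in the transition state. The forecast of 1.30 Å for N4-H4 ended up 0.06 Å too short. The potential stands in for ωB97M-V with def2-TZVPD. A correction fitted to DFT on steps of this kind lowered the energy of the saddle point by three tenths of a kcal/mol.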